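All four paths start from the same two molecules: the diene `Cl[C:5]1=[CH:9][CH:4]=[CH:3]C1` and the open-chain aldehyde `O=C/[CH:7]=[CH:8]/C(F)(F)F`. Reading the labels off the ring: C5 carries the chlorine, C5 and C9 are double-bonded, C4 and C3 are double-bonded, and a ring methylene links C3 back to C5. That makes C3 and C5 the two ends of the diene. In the chain, C7 carries the aldehyde group, C8 carries the trifluoromethyl group, and a double bond joins the two.

Much is common ground. Each end of the diene picks up one new bond to the chain. On every path C9-C4 rises to a double bond, while C5-C9, C4-C3 and C7-C8 each drop to a single bond. In every product the old ring methylene bridges C3 and C5, and the chlorine stays on C5. At each transition state the reacting atoms form a ring of six atoms, and in all four the aldehyde's carbonyl group is s-cis to the reacting C7-C8 double bond.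

The fork is about which end meets which. The meta pairing forms C5-C8 and C3-C7, which puts the carbon with the trifluoromethyl group on C5. The ortho pairing forms C5-C7 and C3-C8, which puts the carbon with the aldehyde group on C5. Each pairing then goes by two names, exo and endo, with the same bonds under both. Written out, exo meta is `Cl[C:5]1=[CH:9][CH:4]=[CH:3]C1.O=C/[CH:7]=[CH:8]/C(F)(F)F>>O=C[C@@H:7]1[C@@H:3]2C[C@@:5](Cl)([CH:9]=[CH:4]2)[C@H:8]1C(F)(F)F`, endo meta is `Cl[C:5]1=[CH:9][CH:4]=[CH:3]C1.O=C/[CH:7]=[CH:8]/C(F)(F)F>>O=C[C@H:7]1[C@@H:3]2C[C@@:5](Cl)([CH:9]=[CH:4]2)[C@@H:8]1C(F)(F)F`, exo ortho is `Cl[C:5]1=[CH:9][CH:4]=[CH:3]C1.O=C/[CH:7]=[CH:8]/C(F)(F)F>>O=C[C@H:7]1[C@@:5]2(Cl)C[C@H:3]([CH:4]=[CH:9]2)[C@@H:8]1C(F)(F)F`, and endo ortho is `Cl[C:5]1=[CH:9][CH:4]=[CH:3]C1.O=C/[CH:7]=[CH:8]/C(F)(F)F>>O=C[C@@H:7]1[C@@:5]2(Cl)C[C@H:3]([CH:4]=[CH:9]2)[C@H:8]1C(F)(F)F`.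

Open questions: how far has each new bond come at each transition state? How high is each barrier? What separates exo from endo within a pairing? And what do the reaction energies do?

A convention for the rest of these notes: by bond order is meant the Wiberg bond order in the IAO basis, by charge the IAO charge, at B3LYP-D3(BJ)/def2-SVP.

Take the meta pairing. C5-C8 has covered 42% of the way to its product bond order at the transition state of the exo meta path, and C3-C7 has covered 32% of the way to its product bond order. The endo name has the same two bonds: C5-C8 has covered 40% of the way to its product bond order at the transition state of the endo meta path, and C3-C7 has covered 32% of the way to its product bond order.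

On to the ortho pairing, where the new bonds are C5-C7 and C3-C8. C5-C7 has covered 24% of the way to its product bond order at the transition state of the exo ortho path, and C3-C8 has covered 46% of the way to its product bond order. Comparing the two within this structure, at the transition state of the exo ortho path, C3-C8 is further along than C5-C7. C5-C7 has covered 23% of the way to its product bond order at the transition state of the endo ortho path, and C3-C8 has covered 47% of the way to its product bond order. Here too, C3-C8 is further along than C5-C7 at the transition state of the endo ortho path.

Where do these saddle points sit on the path? The transition state is early in all four paths.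

Charges on the two chain carbons next. The optimised structure has a charge of -0.18 e on C8 at the transition state of the exo meta path beside a charge of -0.20 e on C7. Then comes a charge of -0.18 e on C8 at the transition state of the endo meta path, with a charge of -0.19 e on C7. The ortho pairing has a charge of -0.22 e on C7 at the transition state of the exo ortho path beside a charge of -0.16 e on C8. Then comes a charge of -0.21 e on C7 at the transition state of the endo ortho path, with a charge of -0.16 e on C8.

Now the heights. Barriers are counted from the separated molecules; unless something else is named they are given in electronic energy, in the gas phase, at ωB97M-V/def2-TZVP//B3LYP-D3(BJ)/def2-SVP. For the meta pairing, the calculation has a barrier on the exo meta path of 11.0 kcal/mol in electronic energy above the separated molecules at ωB97M-V/def2-TZVP//B3LYP-D3(BJ)/def2-SVP in the gas phase. Its endo partner shows a barrier on the endo meta path of 14.4 kcal/mol in electronic energy above the separated molecules at ωB97M-V/def2-TZVP//B3LYP-D3(BJ)/def2-SVP in the gas phase. On the ortho side there is a barrier on the exo ortho path of 9.7 kcal/mol in electronic energy above the separated molecules at ωB97M-V/def2-TZVP//B3LYP-D3(BJ)/def2-SVP in the gas phase. Its endo partner shows a barrier on the endo ortho path of 10.0 kcal/mol in electronic energy above the separated molecules at ωB97M-V/def2-TZVP//B3LYP-D3(BJ)/def2-SVP in the gas phase.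

What separates exo from endo within the ortho pairing? Side by side, the barrier in electronic energy above the separated molecules at ωB97M-V/def2-TZVP//B3LYP-D3(BJ)/def2-SVP in the gas phase of the exo ortho path and that of the endo ortho path lie 0.3 kcal/mol apart, which counts as about the same. For the verdict, the exo ortho path and the endo ortho path lie too close to name a winner.

Keeping the exo name and swapping the pairing, going from the exo meta path to the exo ortho path lowers the barrier in electronic energy above the separated molecules at ωB97M-V/def2-TZVP//B3LYP-D3(BJ)/def2-SVP in the gas phase by 1.3 kcal/mol, from 11.0 kcal/mol to 9.7 kcal/mol. Swapping both name and pairing, going from the exo ortho path to the endo meta path raises the barrier in electronic energy above the separated molecules at ωB97M-V/def2-TZVP//B3LYP-D3(BJ)/def2-SVP in the gas phase by 4.7 kcal/mol, from 9.7 kcal/mol to 14.4 kcal/mol. The highest barrier in electronic energy above the separated molecules at ωB97M-V/def2-TZVP//B3LYP-D3(BJ)/def2-SVP in the gas phase in the series is 14.4 kcal/mol, on the endo meta path. Across the four, the calculation spans a range of 4.7 kcal/mol between the lowest and the highest value of the barrier in electronic energy above the separated molecules at ωB97M-V/def2-TZVP//B3LYP-D3(BJ)/def2-SVP in the gas phase in the series.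

Now the reaction energies. For the meta pairing, the computed value is a reaction energy on the exo meta path of -33.0 kcal/mol in electronic energy between the separate, relaxed molecules of the two sides at ωB97M-V/def2-TZVP//B3LYP-D3(BJ)/def2-SVP in the gas phase. Its endo partner comes to a reaction energy on the endo meta path of -32.0 kcal/mol in electronic energy between the separate, relaxed molecules of the two sides at ωB97M-V/def2-TZVP//B3LYP-D3(BJ)/def2-SVP in the gas phase. On the ortho side there is a reaction energy on the exo ortho path of -34.1 kcal/mol in electronic energy between the separate, relaxed molecules of the two sides at ωB97M-V/def2-TZVP//B3LYP-D3(BJ)/def2-SVP in the gas phase. Its endo partner comes to a reaction energy on the endo ortho path of -34.6 kcal/mol in electronic energy between the separate, relaxed molecules of the two sides at ωB97M-V/def2-TZVP//B3LYP-D3(BJ)/def2-SVP in the gas phase.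

Does the reaction energy go along with the barrier here?

Among the four paths, in every pair that differs in both, the lower barrier in electronic energy above the separated molecules at ωB97M-V/def2-TZVP//B3LYP-D3(BJ)/def2-SVP in the gas phase goes with the lower reaction energy between the separate, relaxed molecules of the two sides; in one further pair the barrier differs though the reaction energy does not.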